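Chlorine, a ring carbonyl group, a ring oxygen and a para-nitrophenyl group sit on or next to the reacting atoms in `O=c1o[cH:2][cH:9][cH:3][c:5]1Cl.O=[N+]([O-])c1ccc([C:7]#[CH:4])cc1>>O=C1O[C@@H:2]2[CH:9]=[CH:3][C@@:5]1(Cl)[C:7](c1ccc([N+](=O)[O-])cc1)=[CH:4]2`. The step drawn here, read from left to right, is a Diels-Alder reaction of a 2-pyrone with an alkyne. The pyrone, `O=c1o[cH:2][cH:9][cH:3][c:5]1Cl`, is a six-membered unsaturated lactone. Its ring oxygen is bonded to the carbonyl carbon on one side and to C2 on the other, and the ring continues through C9 and C3 to C5, which is bonded to the carbonyl carbon. C2, C9 and C3 each bear one hydrogen. C5 bears the chlorine and stands directly next to the carbonyl carbon, while C2 stands directly next to the ring oxygen. The alkyne, `[CH:4]#[C:7]c1ccc([N+](=O)[O-])cc1`, is a terminal alkyne with a nitro group para to the triple bond on its benzene ring. C7 is the alkyne carbon joined to that ring, and C4 is the terminal carbon, bearing one hydrogen.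

C2 and C5 are the two ends of the four-carbon stretch of the pyrone, and these two atoms bond to the alkyne. C5-C7 forms, joining the chlorine-bearing carbon to the aryl-bearing carbon. C2-C4 forms, joining the oxygen-bearing carbon to the terminal alkyne carbon. Within the pyrone ring, C5-C3 drops to a single bond, C9-C2 drops to a single bond, and C3-C9 rises to a double bond. C7-C4, the triple bond of the alkyne, drops to a double bond. New in `O=C1O[C@@H:2]2[CH:9]=[CH:3][C@@:5]1(Cl)[C:7](c1ccc([N+](=O)[O-])cc1)=[CH:4]2` is a six-membered carbocycle made of C2, C9, C3, C5, C7 and C4, bridged between C2 and C5 by the ring oxygen and the carbonyl carbon. C5 now bears the chlorine, the carbonyl carbon, C3 and C7; C2 bears its hydrogen, the ring oxygen, C9 and C4. Both barriers count from the separated molecules, at B3LYP-D3(BJ)/def2-SVP, with geometries and harmonic frequencies of that level, as ideal gases at 298.15 K and 1 atm each; in this class two molecules meet at the saddle point. The Gibbs free energy of activation is the electronic barrier plus the changes in zero-point energy and thermal enthalpy, plus the entropy term, which is minus the temperature times the change in entropy. This reaction's barrier: 12.3 kcal/mol in electronic energy, 25.8 kcal/mol in free energy; the correction is +13.5 kcal/mol. Two molecules become one unit at the saddle point, so free motion turns into vibration: the entropy term alone comes to +13.3 kcal/mol. 157 reactions of the class are counted: their median correction is +13.5 kcal/mol, and four of five run from +12.4 kcal/mol to +14.8 kcal/mol; here it lies inside that range. Adding 13.5 kcal/mol to the electronic barrier of each of these reactions gave the one in free energy to within 1.3 kcal/mol in at least four cases in five: the margin to keep. 12.3 kcal/mol plus 13.5 kcal/mol makes 25.8 kcal/mol; computed: 25.8 kcal/mol; the gap, 0.0 kcal/mol, lies inside the margin. On the same geometries the more reliable ωB97M-V/def2-TZVP gives this step an electronic barrier of 20.6 kcal/mol.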